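Start with what the forecaster could see: the two structures and the bonds that change. It could see no energy, no length and no bond order of the calculation. You stand in the same place now. Look at the step as drawn: `O=[C:7]1[CH:4]=[C:6](c2ccncc2)[C@@H:9]1Cl>>O=[C:7]=[CH:4]/[C:6](c1ccncc1)=[CH:9]\Cl`. As drawn, from left to right, this step is an electrocyclic ring opening of a cyclobutenone to a vinylketene.

What can you read off the left side? There is a four-membered ring of C7, C4, C6 and C9. C7 carries the carbonyl oxygen, C6 carries the pyridine ring, and C9 carries the chlorine and one hydrogen. Now read across the arrow. C7-C9 breaks, and the ring opens. C6-C9 rises to a double bond, C7-C4 rises to a double bond, and C4-C6 drops to a single bond. C7 ends with double bonds on both sides, one to the oxygen and one to C4. The pyridine ring and the chlorine stay on their carbons.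

What would you forecast from that alone? The forecaster reasoned that a four-membered ring was being traded for a conjugated open chain. It expected the two sides to lie close in energy, perhaps either way round. That balance should place the transition state in a central position. The forecaster thought the chlorine on C9 would set the height of the barrier. It reasoned that chlorine would prefer to rotate outward, away from C7. The forecaster judged that the drawn product had the chlorine on the same side as C4, which would mean inward rotation. That disfavoured sense should lift the barrier above the value of the bare ring. The forecaster assumed that C7-C9 would be stretched at the transition state, and that the polar end at C7 would change the length very little.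

How high is the climb, then? One convention comes ahead of the figures: unless something else is named, an energy here is an electronic energy at ωB97M-V/def2-TZVP on geometries from B3LYP-D3(BJ)/def2-SVP in the gas phase, and a barrier is counted from the reactant at its lowest located minimum. The step itself comes with a -0.8 kcal/mol reaction energy in electronic energy between the separate, relaxed molecules of the two sides at ωB97M-V/def2-TZVP//B3LYP-D3(BJ)/def2-SVP in the gas phase. The saddle point between the two sides has a single imaginary frequency of 587i cm-1. Now the height of that saddle point. Keeping the structures of the saddle point and of the minima on both sides as B3LYP-D3(BJ)/def2-SVP gave them, the barrier in electronic energy above the reactant at its lowest located minimum in the gas phase is 32.4 kcal/mol at B3LYP-D3(BJ)/def2-SVP, 32.4 kcal/mol at B3LYP-D3(BJ)/6-31G(d), 34.3 kcal/mol at M06-2X/6-311+G(d,p), 37.3 kcal/mol at ωB97X-D/def2-SVP and 34.5 kcal/mol at ωB97M-V/def2-TZVP. The blind forecast of 31.0 kcal/mol for the barrier in electronic energy above the reactant at its lowest located minimum at ωB97M-V/def2-TZVP//B3LYP-D3(BJ)/def2-SVP in the gas phase came out 3.5 kcal/mol too low.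

Take the breaking bond next. Follow it along the path: you start with C7-C9 at 1.57 Å at the reactant end of the path and come to C7-C9 at 2.15 Å at the transition state. The forecast of 2.12 Å for C7-C9 came out 0.03 Å too short, which counts as a hit.

What does the transition state look like? Bond orders and charges answer that, and they come with one convention: the charges are IAO charges and the bond orders are of Wiberg's kind, in the IAO basis, at B3LYP-D3(BJ)/def2-SVP. Look at the two ends of the breaking bond. C7 carries a charge of 0.37 e on C7 at the reactant end of the path and then a charge of 0.42 e on C7 at the transition state. C9 carries a charge of -0.15 e on C9 at the reactant end of the path and then a charge of -0.25 e on C9 at the transition state. Among the bond orders you find a C7-C9 bond order of 0.39. C7-C9 has made 60% of its change in bond order. The remaining bonds on the list show a C7-C4 bond order of 1.34, a C6-C9 bond order of 1.29 and a C4-C6 bond order of 1.36. Along the path the bonds change in one stage. The blind forecast that the transition state would be central does not hold: this is a late transition state.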